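Look at the structures with me before any energy comes in. The reactant is `[H]/N=[CH:7]\[N+:5](=[CH2:4])[CH-:3]C`. You see a positively charged nitrogen, N5, with three carbon neighbours. One is the methylene carbon C4, drawn with a double bond to N5. One is C3, which carries the formal negative charge, one hydrogen and a methyl group. The third is C7, the carbon of an imine unit whose own nitrogen bears a hydrogen.

Now the product, `[H]/N=[CH:7]\[CH:3](C)[N:5]=[CH2:4]`. What has happened? C7 has left nitrogen and sits on carbon: C7-N5 breaks and C3-C7 forms. The imine carbon shifts from N5 to its neighbour C3, and both formal charges are gone. C4 stays where it was, still drawn with a double bond to N5.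

Which atoms make up the ring at the saddle point? C3, N5 and C7, a ring of three, while C4 stands outside it on N5.

A word on how the numbers are counted: barriers are counted from the minimum at the reactant end of the path; unless something else is named they are given in electronic energy, in the gas phase, at B3LYP-D3(BJ)/def2-SVP. The saddle point and the minima on both sides were optimised at that level, and the other levels are single points on those structures.

How high is the barrier, and how far does the number differ from one level to another? Here the calculation has its say: keeping the structures of the saddle point and of the minima on both sides as B3LYP-D3(BJ)/def2-SVP gave them, the barrier in electronic energy above the minimum at the reactant end of the path in the gas phase is 27.3 kcal/mol at B3LYP-D3(BJ)/def2-SVP, 26.6 kcal/mol at B3LYP/def2-SVP, 25.5 kcal/mol at M06-2X/def2-TZVP and 25.9 kcal/mol at ωB97M-V/def2-TZVP.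

What about the reaction energies? At the geometry's own level you find a reaction energy in electronic energy between the minima at the two ends of the path at B3LYP-D3(BJ)/def2-SVP in the gas phase that comes to -34.9 kcal/mol. Leaving out the dispersion term gives a reaction energy in electronic energy between the minima at the two ends of the path at B3LYP/def2-SVP//B3LYP-D3(BJ)/def2-SVP in the gas phase that comes to -35.1 kcal/mol. Next comes a reaction energy in electronic energy between the minima at the two ends of the path at M06-2X/def2-TZVP//B3LYP-D3(BJ)/def2-SVP in the gas phase that comes to -39.3 kcal/mol. The fourth level yields a reaction energy in electronic energy between the minima at the two ends of the path at ωB97M-V/def2-TZVP//B3LYP-D3(BJ)/def2-SVP in the gas phase that comes to -42.3 kcal/mol.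

Now the shifts of the barrier, in the same order. For the dispersion term, at B3LYP-D3(BJ)/def2-SVP, in electronic energy, the D3(BJ) dispersion term moves the barrier, counted from the minimum at the reactant end of the path, by 0.7 kcal/mol, which counts as about the same. Then, set against B3LYP-D3(BJ)/def2-SVP, M06-2X/def2-TZVP//B3LYP-D3(BJ)/def2-SVP lowers the barrier, counted from the minimum at the reactant end of the path, by 1.8 kcal/mol, both in electronic energy in the gas phase. And finally, set against B3LYP-D3(BJ)/def2-SVP, ωB97M-V/def2-TZVP//B3LYP-D3(BJ)/def2-SVP lowers the barrier, counted from the minimum at the reactant end of the path, by 1.3 kcal/mol, both in electronic energy in the gas phase.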